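How far does the barrier of this step shift between two kinds of calculation, and what allowance does a next step of its kind need?

Begin with the groups on the reacting atoms, which the drawing of the step puts in plain view: `C[C-:3](O)/[NH+:5]=[CH:2]\[C:7](C)(N)[CH3:9]>>C[C:3](O)([NH:5]/[CH:2]=[C:7](/C)N)[CH3:9]`. In this step a carbon-carbon bond forms, a carbon-carbon bond breaks, a carbon-carbon single bond becomes a double bond and a carbon-nitrogen double bond becomes a single bond; the steps of its class, steps that start from one molecule, taken from a public data set and computed anew, all share this pattern of bonds between the same elements. The sorting looks at the changing bonds and at which of them share an atom, at nothing beyond in the molecule; the members hold up to 9 non-hydrogen atoms.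

The reactant is an open chain with formal charges of opposite sign on two neighbouring atoms. C3 bears the negative charge, a methyl group and a hydroxyl group, and it is bonded to N5. N5 bears the positive charge and one hydrogen, and a double bond joins it to C2. C2 bears one hydrogen and is bonded to C7. C7 bears an amino group and two methyl groups, and the carbon of one of these methyl groups is C9. The chain of atoms from C3 through N5 and C2 to C7 links the two carbons that share C9 in this step. C3-C9 forms and C9-C7 breaks, and C7-C2 rises to a double bond. The product is a neutral open chain. New in it is C3-C9, which gives C3 two methyl groups beside its hydroxyl group. Also new is the double bond C7-C2, with the amino group on C7 and N5 on C2. N5 now carries no charge and is singly bonded to C2.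

Counted from the minimum at the reactant end of the path: electronic energies, gas phase, geometries from B3LYP-D3(BJ)/def2-SVP throughout. This step's barrier reads 51.1 kcal/mol at B3LYP/def2-SVP and 49.0 kcal/mol at B3LYP-D3(BJ)/def2-SVP, a move by -2.1 kcal/mol. The class's own record, 38 steps computed alike: a median move of -1.3 kcal/mol, eight of ten from -2.1 kcal/mol to -0.4 kcal/mol: this step lies at the lower edge of that span. Take the barrier at B3LYP/def2-SVP of a next step computed alike and add the median of its class; the barrier at B3LYP-D3(BJ)/def2-SVP should lie within 0.9 kcal/mol of that: it held in eight of ten or more of these steps. This step's own barriers, 51.1 kcal/mol at B3LYP/def2-SVP and 49.0 kcal/mol at B3LYP-D3(BJ)/def2-SVP, differ by 2.1 kcal/mol; with the median added the sum reads 49.8 kcal/mol and misses by 0.8 kcal/mol: within the allowance. The 38 steps counted include this step.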